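`C[N:6]([SiH3:1])[C:7](C(F)F)=[O:9]`

I start with the drawing, as I do with any new compound. On the left, N6 holds three groups: a methyl group, the silyl group with Si1 at its centre, and the carbon C7. The silyl group carries three hydrogens on Si1 and nothing else. C7 in turn holds a difluoromethyl group, with both fluorines on the carbon next to C7, and it has O9 on it by a double bond. C7 carries no hydrogen. The silicon stands on the nitrogen, and the oxygen stands on the neighbouring carbon.

The reaction as drawn is `C[N:6]([SiH3:1])[C:7](C(F)F)=[O:9]>>C/[N:6]=[C:7](\C(F)F)[O:9][SiH3:1]`.

The step drawn here, read from left to right, is a 1,3-shift of a silyl group from nitrogen to oxygen.

Now I read across the arrow. The methyl group stays on N6 and the difluoromethyl group stays on C7. On the right, O9 holds Si1 and C7 by single bonds. So the Si1-O9 bond forms and the Si1-N6 bond breaks. In the drawing, N6-C7 rises to a double bond and C7-O9 drops to a single bond. All of that can be worked out with a pencil. Heights and distances are what the drawing leaves open, and for those I turn to the calculation.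

Unless something else is named, an energy here is an electronic energy at B3LYP-D3(BJ)/def2-SVP in the gas phase, and a barrier is counted from the minimum at the reactant end of the path. By bond order is meant the Wiberg bond order in the IAO basis, by charge the IAO charge. For the passage of Si1 from N6 to O9, along the path the bonds change in one stage.

Where does the transition state lie? The transition state comes at 47% of the stretch of the path in which the bonds change. The bonds to look at there are Si1-O9 and Si1-N6, the two that the drawing marks as forming and breaking. At 47% of the stretch of the path in which the bonds change the electronic energy at B3LYP-D3(BJ)/def2-SVP in the gas phase is 16.5 kcal/mol above the minimum at the reactant end of the path, with Si1-O9 at 1.95 Å (bond order 0.44), Si1-N6 at 2.04 Å (0.45).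

How far along is this transition state, counted over Si1-O9 and Si1-N6? The two forming and breaking bonds have made 53% of their change in bond order at the transition state, on average: by that measure (under 40% early, over 60% late) it is central; where it lies on the way, in per cent of the stretch, is another measure.

Then I look at Si1-O9 and Si1-N6 once more, toward the close of the stretch. At 99% of the stretch of the path in which the bonds change the electronic energy at B3LYP-D3(BJ)/def2-SVP in the gas phase is 7.4 kcal/mol above the minimum at the reactant end of the path, with Si1-O9 at 1.74 Å (bond order 0.69), Si1-N6 at 2.58 Å (0.11). The calculation finds a reaction energy in electronic energy between the minima at the two ends of the path at B3LYP-D3(BJ)/def2-SVP in the gas phase that comes to 6.2 kcal/mol.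

And how high is the climb to the transition state? The climb comes out as a barrier of 16.5 kcal/mol in electronic energy above the minimum at the reactant end of the path at B3LYP-D3(BJ)/def2-SVP in the gas phase. Beside it stands a barrier of 14.4 kcal/mol in electronic energy above the minimum at the reactant end of the path at ωB97M-V/def2-TZVP//B3LYP-D3(BJ)/def2-SVP in the gas phase.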